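Read as drawn, `C/[CH:2]=[CH:8]/[CH:5]=[CH2:4].C/[N:6]=[CH:3]/c1cccnc1>>C[C@H:2]1[CH:8]=[CH:5][CH2:4][C@H:3](c2cccnc2)[N:6]1C` places a methyl group on C2 and a methylene end at C4, while the partner carries a methyl group on N6 and a pyridine ring on C3. The step drawn here, read from left to right, is a hetero-Diels-Alder reaction of a diene with a heterodienophile. Two bonds form, C4-C3 and C2-N6. C3-N6, C4-C5 and C8-C2 each drop to a single bond, and C5-C8 rises to a double bond. The product ring holds six atoms: N6, C2, C8, C5, C4 and C3. The transition state on this path is exo, with the reacting atoms in a ring of six.

The forecaster reasoned that an imine without acid or strongly withdrawing activation had a lowest empty orbital that was not very low. It expected a barrier clearly above that of an activated imine. It reasoned that the polarized carbon-nitrogen double bond and the pyridyl ring on C3 would accept electron density at the carbon end and bring the barrier down. The methyl group on C2 was thought to add some cost at the forming C2-N6 bond. For the energy of the whole step, the forecaster reasoned that trading three pi bonds for two new single bonds and a new carbon-carbon pi bond would release energy. It expected the lost conjugation between the imine and the pyridyl ring to cost a little.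

To put numbers on the climb, what follows is electronic energy at ωB97M-V/def2-TZVP on geometries from B3LYP-D3(BJ)/def2-SVP in the gas phase, with each barrier counted from the separated molecules, wherever nothing else is named. For this saddle point the calculation finds a 21.9 kcal/mol barrier above the separated molecules, in electronic energy at ωB97M-V/def2-TZVP//B3LYP-D3(BJ)/def2-SVP in the gas phase. The blind forecast of 23.0 kcal/mol for the barrier in electronic energy above the separated molecules at ωB97M-V/def2-TZVP//B3LYP-D3(BJ)/def2-SVP in the gas phase turned out 1.1 kcal/mol too high, which counts as a hit.

The count can also start from the complex of the two partners, and from there the calculation has a 23.9 kcal/mol barrier above the complex of the two partners, in electronic energy at ωB97M-V/def2-TZVP//B3LYP-D3(BJ)/def2-SVP in the gas phase. As to the distance between the two zeros, counted from the complex of the two partners the barrier in electronic energy at B3LYP-D3(BJ)/def2-SVP in the gas phase is 3.5 kcal/mol higher than counted from the separated molecules. One caution: in a basis of this size each partner borrows the other's basis functions once the two are close, which lowers the complex and the transition state by a few kcal/mol against the separated molecules (basis-set superposition).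

The next question is what the method does to one and the same saddle point. With the saddle point and the minima on both sides kept as optimised at B3LYP-D3(BJ)/def2-SVP, the barrier in electronic energy above the separated molecules in the gas phase comes to 15.6 kcal/mol at B3LYP-D3(BJ)/def2-SVP, 28.4 kcal/mol at B3LYP/6-31G(d), 16.4 kcal/mol at B3LYP-D3(BJ)/6-31G(d), 20.7 kcal/mol at M06-2X/def2-TZVP and 21.9 kcal/mol at ωB97M-V/def2-TZVP. Three comparisons with the geometry's own level follow. In the first, set against B3LYP-D3(BJ)/def2-SVP, B3LYP/6-31G(d)//B3LYP-D3(BJ)/def2-SVP raises the barrier, counted from the separated molecules, by 12.8 kcal/mol; both barriers are in electronic energy in the gas phase. In the second, set against B3LYP-D3(BJ)/def2-SVP, B3LYP-D3(BJ)/6-31G(d)//B3LYP-D3(BJ)/def2-SVP moves the barrier, counted from the separated molecules, by 0.8 kcal/mol: the two values count as about the same; both barriers are in electronic energy in the gas phase. In the third, set against B3LYP-D3(BJ)/def2-SVP, M06-2X/def2-TZVP//B3LYP-D3(BJ)/def2-SVP raises the barrier, counted from the separated molecules, by 5.1 kcal/mol; both barriers are in electronic energy in the gas phase.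

Last comes the medium, in four settings. At B3LYP-D3(BJ)/def2-SVP, in electronic energy, a conductor-like polarizable continuum model of acetonitrile in place of the gas phase raises the barrier, counted from the separated molecules, by 1.3 kcal/mol, and at B3LYP-D3(BJ)/def2-SVP, in electronic energy, the SMD (solvation model based on density) continuum model of acetonitrile in place of the gas phase raises the barrier, counted from the separated molecules, by 1.2 kcal/mol. For the other solvent, at B3LYP-D3(BJ)/def2-SVP, in electronic energy, the SMD (solvation model based on density) continuum model of toluene in place of the gas phase raises the barrier, counted from the separated molecules, by 1.2 kcal/mol, and at B3LYP-D3(BJ)/def2-SVP, in electronic energy, a conductor-like polarizable continuum model of toluene in place of the gas phase moves the barrier, counted from the separated molecules, by 0.8 kcal/mol: the two values count as about the same.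

The path closes with a reaction energy of -26.2 kcal/mol between the minima at the two ends of the path, in electronic energy at ωB97M-V/def2-TZVP//B3LYP-D3(BJ)/def2-SVP in the gas phase. The same path has a reaction energy of -22.4 kcal/mol between the minima at the two ends of the path, in electronic energy at B3LYP-D3(BJ)/def2-SVP in the gas phase. The step as a whole has a reaction energy of -29.1 kcal/mol between the separate, relaxed molecules of the two sides, in electronic energy at ωB97M-V/def2-TZVP//B3LYP-D3(BJ)/def2-SVP in the gas phase. The blind forecast of -28.0 kcal/mol for the reaction energy in electronic energy between the separate, relaxed molecules of the two sides at ωB97M-V/def2-TZVP//B3LYP-D3(BJ)/def2-SVP in the gas phase turned out 1.1 kcal/mol too high, which counts as a hit.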